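When one group on a ketene is exchanged and the aldehyde partner stays the same, which computed quantity changes along with the barrier to the four-membered ring?

What do the four members share? Each joins a substituted ketene to one aldehyde, `O=Cc1cc(F)cc(F)c1`, and the chloro member is drawn with its labels as `O=[C:4]=[CH:6]Cl.Fc1cc(F)cc([CH:2]=[O:8])c1>>O=[C:4]1[C@@H:6](Cl)[C@@H:2](c2cc(F)cc(F)c2)[O:8]1`. The labels mean the same in every member. C6 is the ketene carbon that bears the varied group and a hydrogen, and C4 is the ketene carbon that bears the oxygen. C2 is the aldehyde carbon, and O8 is the aldehyde oxygen. Two bonds form, C6-C2 and C4-O8. C6-C4 drops to a single bond, and C2-O8 drops to a single bond as well. The product of each member, here `O=C1O[C@H](c2cc(F)cc(F)c2)[C@@H]1Cl`, is a ring of four atoms, three carbons and one oxygen, with a carbonyl group on one of the ring carbons.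

What, then, differs from member to member? Only the group on C6 does. The ketenes are `O=[C:4]=[CH:6]Cl` for the chloro member, `O=[C:4]=[CH:6]F` for the fluoro member, `C[CH:6]=[C:4]=O` for the methyl member and `O=[C:4]=[CH:6]Br` for the bromo member. The varied group is bonded directly to C6, one of the reacting carbons, and it stands two bonds from C2 and two bonds from C4. It stays on C6 in the product, where C6 lies between C2 and C4. As drawn, the members fall into two groups by the atom attached to C6: the chloro, fluoro and bromo members place a halogen there, and the methyl member places a carbon there.

How high is the climb from the two molecules to the transition state? The level is ωB97M-V/def2-TZVP//B3LYP-D3(BJ)/def2-SVP in the gas phase and the energies are given in electronic energy, unless something else is named; a barrier is counted from the separated molecules. In the calculation, in rising order of the barrier in electronic energy above the separated molecules at ωB97M-V/def2-TZVP//B3LYP-D3(BJ)/def2-SVP in the gas phase: the fluoro member, 13.3 kcal/mol; the chloro member, 19.1 kcal/mol; the bromo member, 20.6 kcal/mol; the methyl member, 24.3 kcal/mol. Between these values lies a range of 11.0 kcal/mol between the lowest and the highest value of the barrier in electronic energy above the separated molecules at ωB97M-V/def2-TZVP//B3LYP-D3(BJ)/def2-SVP in the gas phase in the series. Beside it stands a range of 10.7 kcal/mol between the lowest and the highest value of the barrier in electronic energy above the separated molecules at B3LYP-D3(BJ)/def2-SVP in the gas phase in the series.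

Where on the path does the saddle point lie, and what does it look like? Bond orders are Wiberg bond orders in the IAO basis, at B3LYP-D3(BJ)/def2-SVP. The transition state is early in all four members.

What does the forming C4-O8 bond measure there? In the optimised structures, in rising order of the length of C4-O8 at the transition state: the bromo member, 1.72 Å, and the chloro member, 1.72 Å, and the methyl member, 1.72 Å, about the same; the fluoro member, 1.80 Å. And the other forming bond, C6-C2? The saddle points have C6-C2 measuring 2.46 Å at the transition state of the chloro member and C6-C2 measuring 2.45 Å at the transition state of the fluoro member. Next come C6-C2 measuring 2.44 Å at the transition state of the methyl member and C6-C2 measuring 2.43 Å at the transition state of the bromo member.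

How far have the forming bonds come in each member? The calculation finds that the two forming bonds have made 34% of their change in bond order on average at the transition state of the chloro member, and that the two forming bonds have made 31% of their change in bond order on average at the transition state of the fluoro member. For the remaining pair, the optimised structures show that the two forming bonds have made 36% of their change in bond order on average at the transition state of the methyl member, and that the two forming bonds have made 35% of their change in bond order on average at the transition state of the bromo member.

Which of the two new bonds has come further within a single member? At the transition state of the chloro member, C6-C2 is less advanced than C4-O8, and at the transition state of the methyl member, C6-C2 is less advanced than C4-O8. The same question put to the bromo structure has this answer: C4-O8 is further along than C6-C2 at the transition state of the bromo member.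

How evenly do the two bonds change? Computed here are a synchronicity of 0.66 at the transition state of the chloro member and a synchronicity of 0.72 at the transition state of the fluoro member. Next come a synchronicity of 0.70 at the transition state of the methyl member and a synchronicity of 0.67 at the transition state of the bromo member.

What lies beyond the saddle point, once the ring has closed and the product has relaxed? For the whole conversion, the calculation has, in rising order of the reaction energy in electronic energy between the separate, relaxed molecules of the two sides at ωB97M-V/def2-TZVP//B3LYP-D3(BJ)/def2-SVP in the gas phase: the fluoro member, -41.6 kcal/mol; the chloro member, -34.8 kcal/mol; the bromo member, -33.4 kcal/mol, and the methyl member, -32.5 kcal/mol, about the same.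

Does the reaction energy go along with the barrier here?

Among the four members, in every pair that differs in both, the lower barrier in electronic energy above the separated molecules at ωB97M-V/def2-TZVP//B3LYP-D3(BJ)/def2-SVP in the gas phase goes with the lower reaction energy between the separate, relaxed molecules of the two sides; in one further pair the barrier differs though the reaction energy does not.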